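`O=[C:7]([N:6]=[N+:4]=[N-:2])[c:5]1ccccc1C1CCCC1`

Notes to self, for when I forget how many barriers one saddle point can have. Look at the groups first. C7 is a carbonyl carbon: it carries the oxygen, the azide chain through N6, and a benzene ring through C5. The ring carbon next to C5 bears a cyclopentyl group. Along the azide chain, N6 sits on C7, N4 is the central nitrogen with the formal plus charge, and N2 is the end nitrogen with the formal minus charge.

The reaction as drawn: `O=[C:7]([N:6]=[N+:4]=[N-:2])[c:5]1ccccc1C1CCCC1>>[N:2]#[N:4].O=[C:7]=[N:6][c:5]1ccccc1C1CCCC1`. The step drawn here, read from left to right, is a Curtius rearrangement.

Reading the two sides: C5-N6 forms, C5-C7 breaks, N6-N4 breaks, and C7-N6 rises to a double bond. N4 and N2 leave as dinitrogen.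

The forecaster pictured a single concerted step with no free nitrene. The forecaster reasoned that the ring should migrate well, and that the ortho alkyl group should nudge the barrier down a little. It expected this case to sit near the lower end of the range for such azides. The forecaster reasoned that the triple bond of dinitrogen and the relief of the azide's charge separation should make the step release energy. It thought the loss of the aryl-carbonyl bond would offset part of that.

Numbers next, convention first: what follows is electronic energy at ωB97M-V/def2-TZVP on geometries from B3LYP-D3(BJ)/def2-SVP in the gas phase wherever nothing else is named, with each barrier counted from the reactant at its lowest located minimum. The climb to the saddle point is a barrier in electronic energy above the reactant at its lowest located minimum at ωB97M-V/def2-TZVP//B3LYP-D3(BJ)/def2-SVP in the gas phase that comes to 27.4 kcal/mol. The blind forecast of 27.0 kcal/mol for the barrier in electronic energy above the reactant at its lowest located minimum at ωB97M-V/def2-TZVP//B3LYP-D3(BJ)/def2-SVP in the gas phase came out 0.4 kcal/mol too low, which counts as a hit.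

Now the same saddle point in other kinds of energy. Next up is a barrier in electronic energy with zero-point energy above the reactant at its lowest located minimum at ωB97M-V/def2-TZVP//B3LYP-D3(BJ)/def2-SVP in the gas phase that comes to 24.2 kcal/mol. The enthalpy of activation is the enthalpy difference between saddle point and reactant: electronic energy plus zero-point and thermal energy plus the pressure-volume term, with entropy left out. For this step the calculation has a barrier in enthalpy above the reactant at its lowest located minimum at ωB97M-V/def2-TZVP//B3LYP-D3(BJ)/def2-SVP in the gas phase that comes to 24.7 kcal/mol. The step then shows a barrier in free energy (harmonic, 1 atm) above the reactant at its lowest located minimum at ωB97M-V/def2-TZVP//B3LYP-D3(BJ)/def2-SVP in the gas phase that comes to 23.1 kcal/mol, and the low-mode treatment gives a barrier in free energy (low modes after Grimme, 1 atm) above the reactant at its lowest located minimum at ωB97M-V/def2-TZVP//B3LYP-D3(BJ)/def2-SVP in the gas phase that comes to 23.6 kcal/mol. The other standard state carries a barrier in free energy (harmonic, 1 M) above the reactant at its lowest located minimum at ωB97M-V/def2-TZVP//B3LYP-D3(BJ)/def2-SVP in the gas phase that comes to 23.1 kcal/mol and a barrier in free energy (low modes after Grimme, 1 M) above the reactant at its lowest located minimum at ωB97M-V/def2-TZVP//B3LYP-D3(BJ)/def2-SVP in the gas phase that comes to 23.6 kcal/mol.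

On to the methods, with the geometries kept. On the geometries optimised at B3LYP-D3(BJ)/def2-SVP, the saddle point's and those of the minima on both sides, the barrier in electronic energy above the reactant at its lowest located minimum in the gas phase comes to 36.7 kcal/mol at B3LYP-D3(BJ)/def2-SVP, 31.3 kcal/mol at B3LYP/6-31G(d), 31.6 kcal/mol at M06-2X/def2-TZVP, 41.5 kcal/mol at PBE0-D3(BJ)/def2-SVP and 27.4 kcal/mol at ωB97M-V/def2-TZVP.

Now each of these against the method that made the geometries. Going from B3LYP-D3(BJ)/def2-SVP to B3LYP/6-31G(d)//B3LYP-D3(BJ)/def2-SVP, in electronic energy in the gas phase, lowers the barrier, counted from the reactant at its lowest located minimum, by 5.4 kcal/mol. Next, going from B3LYP-D3(BJ)/def2-SVP to M06-2X/def2-TZVP//B3LYP-D3(BJ)/def2-SVP, in electronic energy in the gas phase, lowers the barrier, counted from the reactant at its lowest located minimum, by 5.1 kcal/mol. Then, going from B3LYP-D3(BJ)/def2-SVP to PBE0-D3(BJ)/def2-SVP//B3LYP-D3(BJ)/def2-SVP, in electronic energy in the gas phase, raises the barrier, counted from the reactant at its lowest located minimum, by 4.8 kcal/mol.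

Solvent comes last, in four continuum settings. First, going from the gas phase to a conductor-like polarizable continuum model of acetonitrile at B3LYP-D3(BJ)/def2-SVP, in electronic energy, lowers the barrier, counted from the reactant at its lowest located minimum, by 2.7 kcal/mol. Next, going from the gas phase to the SMD (solvation model based on density) continuum model of acetonitrile at B3LYP-D3(BJ)/def2-SVP, in electronic energy, lowers the barrier, counted from the reactant at its lowest located minimum, by 2.0 kcal/mol. Then, going from the gas phase to a conductor-like polarizable continuum model of toluene at B3LYP-D3(BJ)/def2-SVP, in electronic energy, lowers the barrier, counted from the reactant at its lowest located minimum, by 1.4 kcal/mol. Finally, going from the gas phase to the SMD (solvation model based on density) continuum model of toluene at B3LYP-D3(BJ)/def2-SVP, in electronic energy, moves the barrier, counted from the reactant at its lowest located minimum, by 0.7 kcal/mol, which counts as about the same.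

That leaves where the step leads. The path ends with a -49.7 kcal/mol reaction energy in electronic energy between the minima at the two ends of the path at B3LYP-D3(BJ)/def2-SVP in the gas phase. The better basis entry has a -58.0 kcal/mol reaction energy in electronic energy between the minima at the two ends of the path at ωB97M-V/def2-TZVP//B3LYP-D3(BJ)/def2-SVP in the gas phase. The calculation also has a -56.3 kcal/mol reaction energy in electronic energy between the separate, relaxed molecules of the two sides at ωB97M-V/def2-TZVP//B3LYP-D3(BJ)/def2-SVP in the gas phase. The blind forecast of -35.0 kcal/mol for the reaction energy in electronic energy between the separate, relaxed molecules of the two sides at ωB97M-V/def2-TZVP//B3LYP-D3(BJ)/def2-SVP in the gas phase came out 21.3 kcal/mol too high.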